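`O=[C:1]=[CH:4]Br.FC(F)(F)C=[C:7]=[O:8]`

Start with what each partner carries at the atoms that react. One ketene has a bromine and a hydrogen on its end carbon, C4, and beside C4 stands its central carbon, C1, which is doubly bonded to an oxygen of its own. The other ketene reacts at its central carbon, C7, and at the oxygen on that carbon, O8. C7 bears no substituent beyond its two double bonds: one runs to O8, the other to a carbon with a hydrogen and a trifluoromethyl group. So the bromine stands directly on a reacting atom, and the trifluoromethyl group stands one carbon away from C7. The reaction as drawn is `O=[C:1]=[CH:4]Br.FC(F)(F)C=[C:7]=[O:8]>>O=[C:1]1[C@H:4](Br)/[C:7](=C/C(F)(F)F)[O:8]1`. The step drawn here, read from left to right, is a [2+2] cycloaddition of two ketenes to a 4-alkylidene beta-lactone (the diketene type).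

Take the atoms in pairs. The bromoketene brings C1 and C4, joined by a double bond; the trifluoromethyl ketene brings C7 and O8, also joined by a double bond. Two new bonds connect the partners. C4-C7 forms between the bromine-bearing carbon of one ketene and the central carbon of the other. C1-O8 forms between the central carbon of the bromoketene and the oxygen of the other ketene. In the same step, C4-C1 drops to a single bond and C7-O8 drops to a single bond.

Now count what each atom has in the product. C4 has four single bonds: to bromine, to hydrogen, to C1 and to C7. C1 remains a carbonyl carbon, with its doubly bonded oxygen still in place and single bonds to C4 and O8. O8 is now a ring oxygen, singly bonded to C1 and C7. C7 keeps one double bond, the one to the carbon bearing the hydrogen and the trifluoromethyl group, and that double bond stands outside the ring. Read around the product, the ring contains four atoms, three carbons and one oxygen. The bromine remains on the ring carbon between the carbonyl carbon and the carbon of the exocyclic double bond. The product is drawn as one stereoisomer, with a defined configuration at C4 and a defined geometry at the exocyclic double bond.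

A bond's progress is the share made of its change in Wiberg bond order from end to end of the path; the energies, electronic, in the gas phase, at B3LYP-D3(BJ)/def2-SVP, count from the complex of the two partners. The step has a barrier of 18.5 kcal/mol and a reaction energy of -24.6 kcal/mol. At the saddle point C4-C7 measures 1.77 Å (bond order 0.57) and C1-O8 measures 2.48 Å (bond order 0.10). The 251 steps of its class, computed alike, have a median of 33% for how far the two forming bonds have come at the saddle point, and eight of ten lie between 26% and 44%; here it is 34% on the mean: this step lies inside that span. Halved at the median of their reaction energies, -30.8 kcal/mol, these steps show a median of 28% at the saddle points of the more downhill half and of 39% in the other half: in this class the bonds have come less far at the saddle points of the more downhill steps; this step is of the less downhill half. Three classes computed alike, in the order of their median reaction energies, each with that median and with the median of how far the bonds have come at its saddle points: a 1,3-dipolar cycloaddition of a nitrile imine to an alkyne, 149 steps: -107.9 kcal/mol, 15%; this step's class, 251 steps: -30.8 kcal/mol, 33%; a Diels-Alder reaction of an azine with an alkene, 210 steps: -7.0 kcal/mol, 42%. Over the steps of this step's class the bond in C4-C7's place is the further along at the saddle point in 97 of every 100, the one in C1-O8's place in 0; in 3 the two are level or no call can be made; in this step C4-C7 is the further along. Within 11 points of the median of this step's class: there lie eight of ten or more of its steps, and so much a next step of the class has to allow for; less far the more downhill that next step is. At the more reliable ωB97M-V/def2-TZVP the median reaction energy for the Diels-Alder reaction of an azine with an alkene would be about -13 kcal/mol in place of -7.0 kcal/mol.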